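`C/[N:2]=[C:5](\c1ccc(F)cc1)[O:3][c:8]1ccccc1>>C[N:2]([C:5](c1ccc(F)cc1)=[O:3])[c:8]1ccccc1`

`CC/[C:5](=[N:2]\C)[O:3][c:8]1ccccc1>>CC[C:5]([N:2](C)[c:8]1ccccc1)=[O:3]`

Each of the two reactions drawn here, read from left to right, is a Chapman rearrangement.

One group separates the two substrates: the group on C5 is a 4-fluorophenyl ring in the 4-fluorophenyl member and an ethyl chain in the ethyl member. Everything else in the two drawings is the same. Each starting material is an imidate: C5 carries a double bond to N2 and a single bond to O3, N2 carries a methyl group, and O3 carries an unsubstituted phenyl ring, joined through its ring carbon C8.

In both reactions that phenyl ring changes partner. The new bond C8-N2 forms and C8-O3 breaks, which takes the ring from oxygen to nitrogen. Around C5, O3-C5 rises to a double bond and C5-N2 drops to a single bond. The varied group sits directly on C5. That carbon is at neither end of the bond that forms or the bond that breaks, but its bonds to N2 and O3 change order, and it stands next to both atoms that trade C8. The fluorine of the 4-fluorophenyl ring stands on the ring carbon opposite the one attached to C5.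

The products are tertiary amides with a carbonyl group at C5: C5 keeps its 4-fluorophenyl ring in the 4-fluorophenyl member and its ethyl chain in the ethyl member, and each product has a methyl group and a phenyl ring on N2.

A gap is called only where it is larger than 1.0 kcal/mol; all barriers here are electronic energies in the gas phase; the energies at both levels rest on the geometries optimised at B3LYP-D3(BJ)/def2-SVP; for either member a barrier is the height above the reactant at its lowest located minimum.

At B3LYP-D3(BJ)/def2-SVP one finds a barrier of 39.4 kcal/mol for the 4-fluorophenyl member and of 40.5 kcal/mol for the ethyl member; the 4-fluorophenyl member's is the lower by 1.1 kcal/mol.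

The 4-fluorophenyl member's barrier stands at 40.3 kcal/mol and the ethyl member's at 40.9 kcal/mol at ωB97M-V/def2-TZVP: the two lie 0.6 kcal/mol apart, too close to call.

Set against B3LYP-D3(BJ)/def2-SVP, ωB97M-V/def2-TZVP moves the 4-fluorophenyl member's barrier by +0.9 kcal/mol and the ethyl member's by +0.4 kcal/mol; the gap between the two, counted as the ethyl member's barrier less the 4-fluorophenyl member's, changes from +1.1 kcal/mol to +0.6 kcal/mol, by 0.5 kcal/mol.

Taking the counted pairs of the class together, 178 pairs of 132 reactions, a single barrier moves by a median of 0.5 kcal/mol, the gap of a pair by a median of 0.5 kcal/mol, signs left aside; eight of ten gaps stay within 1.0 kcal/mol; where the gap is called at B3LYP-D3(BJ)/def2-SVP, in 99 pairs, the order holds at ωB97M-V/def2-TZVP in 79, turns in none and is too close to call in 20; this pair is one of those counted.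

For a further pair of this class, the gap at ωB97M-V/def2-TZVP is usually found within 1.0 kcal/mol of the gap at B3LYP-D3(BJ)/def2-SVP; a barrier's own median move, 0.5 kcal/mol, does not exceed a gap's 0.5 kcal/mol; none of these numbers says how accurate either level is.

With 0.5 kcal/mol, the move of this pair's gap lies within the allowance of 1.0 kcal/mol; and the order that is called at B3LYP-D3(BJ)/def2-SVP cannot be called at ωB97M-V/def2-TZVP.

How often such an estimate holds was counted on some computed cases of the class; for further cases it may hold less often.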